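A: On seeing `[C@@H]1(OC[C@H]([C@@H]1C[OH:7])n1ccc([nH]c1=O)=O)CO.CN(c1cc[n+:3](cc1)[C:9](C)=O)C.[O-:5]C(C)=O>>c1(=O)[nH]c(n([C@@H]2CO[C@H](CO)[C@H]2C[O:7][C:9](=O)C)cc1)=O.[OH:5]C(C)=O.N(C)(C)c1cc[n:3]cc1`, the forecaster reasoned that attack of O7 on C9, uptake of H7 by O5 and loss of N3 from C9 should be one event.

B: What did it have to go on?

A: The forecaster saw the drawings, the bonds that change, the method and the questions, but no number. The step is an acyl transfer from an acyl pyridinium ion to an alcohol, with a carboxylate taking the proton.

B: How did it reach a barrier from that?

A: The forecaster pictured a tightly bound ion pair in the gas phase, with acetate close to the cationic ring. That pair was thought to raise the barrier somewhat, since the charges would have to reorganise before they neutralise.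

B: And on the other side of the balance?

A: The forecaster argued that acetate would be a very strong base in the gas phase. It reasoned that removing the proton from O7 would make that oxygen highly nucleophilic. It thought the primary hydroxyl group would be unhindered, and it expected a strong driving force from the loss of charge. From that balance the forecaster guessed a value for the barrier.

B: What about the two bonds at C9 in the transition state?

A: The forecaster expected O7-C9 to be well formed there, because alkoxide character should be strong. It thought C9-N3 would be long and weak in the cation. It reasoned, mistakenly, that the dimethylamino group would make N3 a reasonably good leaving group; that donor in fact makes the pyridine more basic and a poorer leaving group. It expected C9-N3 to be stretched, since departure of that group should go along with attack.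

B: Then to the calculation.

A: OrbMol v2 (a neural network potential) supplied both geometries and energies. The potential was built to copy ωB97M-V/def2-TZVPD. A small network taught on related steps at the potential's target DFT level corrected the electronic energies. Values are gas-phase electronic energy, counted from the path's first minimum; in that minimum the molecules lie together as one complex.

B: How do the two sides compare in energy?

A: This step carries an energy change of -17.4 kcal/mol from start to end of the path, where the products lie together as one complex.

B: And how high is the climb?

A: The computation returns a 2.5 kcal/mol barrier. The blind forecast of 12.0 kcal/mol for the barrier lies 9.5 kcal/mol over the calculated value. Only one starting conformer and arrangement of the partners was followed.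

B: Now O7-C9, the new bond. What distance does the saddle point have?

A: The computed structure shows O7-C9 measuring 2.04 Å at the saddle point. The forecast of 1.70 Å for O7-C9 is 0.34 Å shorter than the calculated value. Next comes O7-C9 at 1.37 Å at the path's product end.

B: And the proton between O7 and O5?

A: On the side of O7, the structures show an O7-H7 distance of 1.03 Å at the path's start and O7-H7 at 1.22 Å at the saddle point. On the side of the acetate, they show H7-O5 measuring 1.19 Å at the saddle and H7-O5 at 0.98 Å at the path's product end. GFN2-xTB gave the bond orders, of Wiberg's kind.

B: What are those values at the transition state?

A: The saddle point shows an O7-C9 bond order of 0.28 at the saddle point and a C9-N3 bond order of 0.83. Beside them stand an O7-H7 bond order of 0.38 and an H7-O5 bond order of 0.45.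

B: That leaves the length of C9-N3, the bond that breaks.

A: The structures give a C9-N3 distance of 1.48 Å at the start of the path and C9-N3 at 1.52 Å in the transition structure. The guess of 1.80 Å for C9-N3 is 0.28 Å longer than the calculated value. Zero-point energy is left out of the electronic energies, and a hydrogen moves in this step. One barrier of the step, forward or back, is near the error of the method. At the end of this path the pyridine has left the carbon; a shallow tetrahedral adduct on the way is not ruled out at the reference level.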